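The forecaster thought, on seeing the structures, of two neighbouring carbons swapping their substituents. Here is what the drawings give me: the reactant is `C=[N:1][CH:6](N)[C:2](C)(C)[OH:7]` and the product is `C=[N:1][C:2](C)(C)[CH:6](N)[OH:7]`. In the reactant N1, the nitrogen of the methylene imine group, sits on C6, which also bears the amino group and one hydrogen. O7, the hydroxyl oxygen, sits on C2, which bears the two methyl groups. In the product the two have changed places. Four bonds change: C6-N1 breaks, C2-O7 breaks, C6-O7 forms, C2-N1 forms. The four reacting atoms make a ring of four at the transition state. The methyl groups and the amino group are bonded the same way on both sides.

Now the forecast, kept short. The forecaster pictured both N1 and O7 bridging the two carbons at once. It reasoned that the lone pairs on the two migrating atoms would help each reach toward its new carbon. It thought that the amino group would support positive character on C6, and that the two methyl groups would do the same on C2. The forecaster argued that giving up two carbon-heteroatom bonds in a four-centre arrangement should demand a great deal of energy, since no solvent or catalyst would assist. On that reasoning it guessed its barrier.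

For the look of the transition state, the forecaster judged the two sides to be of similar stability. It concluded that the transition state should therefore be central. The forecaster expected the two bonds to nitrogen to have similar lengths there. It expected C2-N1 to be slightly the longer of the two, because it thought that the nitrogen would still be bound mainly to its original carbon.

Geometry of the calculated saddle point next. The four-membered ring shows 2.37 Å for C6-N1 and 2.09 Å for C2-O7 and 2.15 Å for C6-O7 and 2.21 Å for C2-N1 at the transition state. The forecaster's guess that C2-N1 would be slightly longer than C6-N1 does not hold: it is the shorter. On the two contacts of the oxygen: C2-O7 at the transition state, 2.09 Å, is shorter than C6-O7, 2.15 Å.

A note to myself on definitions before the bond orders: the charges are IAO charges and the bond orders are of Wiberg's kind, in the IAO basis, at B3LYP-D3(BJ)/def2-SVP on the data set's geometries. For the two bonds that break, the bond order of C6-N1 at the transition state, 0.19, is smaller than that of C2-O7, 0.30. For the two that form, the bond order of C6-O7 at the transition state, 0.20, is smaller than that of C2-N1, 0.28. On how far each breaking bond has come: C6-N1 has made 83% of its change in bond order at the transition state, and C2-O7 has made 70% of its change in bond order. On the forming ones: C6-O7 has made 19% of its change in bond order, and C2-N1 has made 27% of its change in bond order. Around the nitrogen, at the transition state, C2-N1 is less advanced than C6-N1. Around the oxygen, C2-O7 is further along than C6-O7 at the transition state. Averaged over the ring, the four forming and breaking bonds have made 50% of their change in bond order on average at the transition state.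

The charges tell where the electrons sit in that picture. The calculation gives C6 with a charge of 0.15 e and C2 with a charge of 0.23 e. The heteroatoms come out as O7 with a charge of -0.77 e and N1 with a charge of -0.40 e.

Now the energies, with the convention written down once: the level is B3LYP-D3/TZVP in the gas phase and the energies are given in electronic energy, unless something else is named; a barrier is counted from the reactant as the data set optimised it on its own. Bond orders and charges are ours, at B3LYP-D3(BJ)/def2-SVP on the geometries of the RGD1 data set; the energies are that set's own, at B3LYP-D3/TZVP; the set assigned the saddle point to this reaction with a trained classifier, and it reports no path followed from it at a DFT level. The data set lists this step in the opposite direction: the side told here as the reactant is the one that it lists as the product, and the barrier told here is counted from the data set's own energies of the saddle point and of that side.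

For the swap the calculation gives a barrier in electronic energy at B3LYP-D3/TZVP in the gas phase (above the reactant as the data set optimised it on its own) that comes to 76.0 kcal/mol. Between the two sides it gives a reaction energy in electronic energy at B3LYP-D3/TZVP in the gas phase (between the molecules of the two sides, each as the data set optimised it on its own) that comes to -1.2 kcal/mol. For the way back it gives a reverse barrier in electronic energy at B3LYP-D3/TZVP in the gas phase (above the product as the data set optimised it on its own) that comes to 77.2 kcal/mol.

The verdicts, item by item. On the barrier: the blind forecast of 55.0 kcal/mol for the barrier in electronic energy at B3LYP-D3/TZVP in the gas phase (above the reactant as the data set optimised it on its own) was 21.0 kcal/mol too low. On the position of the transition state: the blind forecast that the transition state would be central holds: the transition state is central. On the breaking bond to nitrogen: the blind forecast of 1.95 Å for C6-N1 at the transition state was 0.42 Å too short. On the forming bond to nitrogen: the forecast of 2.05 Å for C2-N1 was 0.16 Å too short.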